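What stands at the reactant end of the path, before any bond has started to change? A single molecule, `[BH3-][O+]=Cc1ccc(F)cc1`, and the whole step as drawn is `Fc1ccc([CH:9]=[O+:4][BH3-:1])cc1>>Fc1ccc([CH2:9][O:4][BH2:1])cc1`.

The step drawn here, read from left to right, is a hydride shift from boron to carbon in the Lewis adduct of a borane and a carbonyl compound.

How are the atoms joined in the reactant? B1 carries three hydrogens, H1 among them, and its fourth neighbour is O4. O4 has two neighbours, B1 and C9, and a double bond joins it to C9. C9 has three neighbours: O4, a hydrogen of its own and a carbon of a benzene ring. The formal charges stand on the two atoms of the adduct link, minus on B1 and plus on O4.

What else do the reacting atoms bear? On the carbon side there is the benzene ring, attached directly to C9, and this ring carries a fluorine atom para to that point of attachment. On the boron side there are only hydrogens: H1, which moves in this step, and two others, which remain on B1 from one end of the path to the other. O4 bears no group beyond its two neighbours.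

Which bonds change? One bond forms and one breaks. H1-C9 forms, and B1-H1 breaks, so the hydrogen named H1 passes from boron to carbon. C9-O4 drops to a single bond. B1-O4 is drawn as a single bond on both sides of the arrow.

What stands at the other end of the path? The product is `[BH2:1][O:4][CH2:9]c1ccc(F)cc1`. C9 now has four neighbours: O4, the ring carbon and two hydrogens, one of them the former H1. B1 has three neighbours: O4 and the two remaining hydrogens. O4 keeps B1 and C9 as its neighbours, and the formal charges are gone from the drawing. The fluorine atom and the ring are drawn unchanged.

How far along the path from the one structure to the other does the saddle point of this step lie, and where does that place it among the steps of its class?

How far a bond has come means the share that it has made of its change in Wiberg bond order between the path's two ends; energies are electronic, at B3LYP-D3(BJ)/def2-SVP, in the gas phase, counted from the minimum at the reactant end of the path. The step has a barrier of 15.8 kcal/mol and a reaction energy of -30.3 kcal/mol. The saddle point has H1-C9 at 1.97 Å (bond order 0.10) and B1-H1 at 1.26 Å (bond order 0.81).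

At the saddle point the two forming and breaking bonds have come 14% of their way on the mean; its class, 85 steps computed alike, has a median of 10%, with eight of ten from 4% to 14%: this step lies at the upper edge of that span, within a point of its end. Cut in two at their median reaction energy, -37.5 kcal/mol, these steps part so: the more downhill half has its saddle points at a median of 12%, the other half at 10%: 2 points apart, the more downhill half the further along, but step by step the tie is weak (a correlation of -0.16 between reaction energy and progress; short of -0.50): in this class the two halves do not part clearly; this step is of the less downhill half. Over 116 classes computed alike the classes' saddle points lie at a median of 27% in the most downhill third of the classes, by their median reaction energies (-107.7 kcal/mol to -31.9 kcal/mol), of 40% in the middle third and of 51% in the third at the uphill end (-6.0 kcal/mol to +37.8 kcal/mol); this step's class, at -37.5 kcal/mol, stands in the first third; for related steps textbooks know this direction, the more downhill the earlier the saddle point, as the Hammond postulate; inside this step's own class, as said, the halves do not show it. On a next step of this step's class allow for 6 points to either side of the class's median: eight of ten or more of its steps lie within that.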